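The reacting atoms of `CC1(C2OCCO2)CC[C:4](=[O+:3][O-:1])CC1>>CC1(C2OCCO2)CC[C:4]2(CC1)[O:3][O:1]2` are C4, O3 and O1: C4 is a carbon of a saturated carbocycle, O3 stands on C4 through a double bond and carries a formal positive charge, and O1 stands at the end of the chain on O3 with a formal negative charge. The step drawn here, read from left to right, is a closure of a carbonyl oxide to a dioxirane. The carbocycle of the reactant has six ring atoms. Three ring bonds away from C4, in either direction, a quaternary carbon bears a methyl group and a dioxolane ring, attached through the carbon between its two oxygen atoms. The product is a dioxirane in which C4 is the spiro atom, shared by the carbocycle and the new ring. That new ring has three ring atoms, one carbon and two oxygens. C4-O1 forms and closes it; this is the one new bond on the product side, and no bond of the reactant is gone. C4-O3 drops to a single bond. C4, drawn with three bonded neighbours in the reactant, has four in the product, and O1, drawn with one, has two. O3 and O1 carry no formal charge in the product. Each reaction energy is the difference between the reactant and the product, each at its lowest located minimum: what the product side has, less what the reactant side has; throughout this class one molecule becomes another; the geometries, the harmonic frequencies and the energies all come from one level, B3LYP-D3(BJ)/def2-SVP in the gas phase. In electronic energy the reaction energy is -21.0 kcal/mol, with zero-point energy -20.0 kcal/mol: this step's correction comes to +1.0 kcal/mol. Every vibration keeps some energy even at absolute zero, its zero-point energy, and the correction is the change of that energy; as many molecules leave as entered, and what changes is how stiff the vibrations are. Class aside, over 17,607 computed steps in which one molecule becomes another, none larger than 26 non-hydrogen atoms, the corrections have 0.0 kcal/mol as their median, and four in five of them lie from -0.9 kcal/mol to +1.9 kcal/mol; without a class to go by, the rule by the count of molecules gives the estimate: the electronic reaction energy itself, with a margin of 1.9 kcal/mol. Counting this class alone, 32 steps give a median correction of +0.6 kcal/mol, four in five between +0.3 kcal/mol and +0.8 kcal/mol; this step lies over that range. To estimate the reaction energy with zero-point energy of a further step of this class, add 0.6 kcal/mol to its electronic reaction energy and allow a margin of 0.3 kcal/mol, that range's farthest reach from its median, which covers at least four in five of the counted steps; neither margin says how accurate a reaction energy is at this level: each measures the spread of the correction. Here the rule by the count of molecules leaves -21.0 kcal/mol as it stands, and the calculation gives -20.0 kcal/mol: a gap of 1.0 kcal/mol, inside that rule's margin of 1.9 kcal/mol. Worked with the class's median, -21.0 kcal/mol plus 0.6 kcal/mol comes to -20.4 kcal/mol, which lies 0.4 kcal/mol from the computed -20.0 kcal/mol, outside the class's margin of 0.3 kcal/mol; the nearer estimate is the class's.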